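`CCC/C(C)=[C:3]1/[CH2:2][C:4](=O)[O:1]1>>CCCC(C)=[C:3]=[CH2:2].O=[C:4]=[O:1]`

`C/C(c1ccccn1)=[C:3]1\[CH2:2][C:4](=O)[O:1]1>>CC(c1ccccn1)=[C:3]=[CH2:2].O=[C:4]=[O:1]`

One class holds both reactions shown: taken from left to right as drawn, either one is a loss of carbon dioxide from a 4-alkylidene beta-lactone to an allene.

The propyl member and the 2-pyridyl member share the same reacting core: a four-membered ring of O1, C3, C2 and C4, in which C4 carries a carbonyl oxygen and C3 carries an exocyclic carbon-carbon double bond. The left-hand side of each reaction holds this one beta-lactone; the right-hand side holds two molecules, an allene and carbon dioxide. The labelled atoms divide between them: C2 and C3 belong to the allene, C4 and O1 to carbon dioxide. The C2-C4 bond and the O1-C3 bond are gone on the right-hand side, and the ring is gone with them. No pair of atoms is newly joined: C2-C3 rises to a double bond, and so does C4-O1. The one group that is changed is the propyl group of the propyl member, which is a 2-pyridyl group in the 2-pyridyl member, attached through the ring carbon adjacent to the ring nitrogen. On the left-hand side this group sits on the unlabelled exocyclic alkene carbon, next to C3, an atom whose bonds change. On the right-hand side it sits on that same carbon, now the substituted end of the allene, again next to C3, with C2 at the other end. Carbon dioxide carries no part of it.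

The reaction energies compared are electronic ones, from the single level B3LYP-D3(BJ)/def2-SVP; either member's reaction energy is a difference between the separate, relaxed molecules of the two sides: right-hand side less left-hand side; two reaction energies within 1.0 kcal/mol of each other are too close to call; otherwise the more negative one is named as the lower; the structures of reactants and products were optimised once, in the gas phase, and both media use them.

The propyl member has a reaction energy of 1.9 kcal/mol in the gas phase, the 2-pyridyl member one of 1.3 kcal/mol; with a difference of 0.6 kcal/mol no lower member is named.

In a conductor-like polarizable continuum model of acetonitrile, 3.9 kcal/mol is computed as the reaction energy of the propyl member, 2.7 kcal/mol as that of the 2-pyridyl member, so that the 2-pyridyl member lies 1.2 kcal/mol lower.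

The difference, the 2-pyridyl member's reaction energy less the propyl member's, is what a formal exchange would cost or give: the 2-pyridyl member's reaction forwards together with the propyl member's backwards.

On going from the gas phase to the conductor-like model of acetonitrile the reaction energy of the propyl member shifts by +2.0 kcal/mol, the one of the 2-pyridyl member by +1.4 kcal/mol; the difference reads -0.6 kcal/mol in the gas phase and -1.2 kcal/mol in the conductor-like model of acetonitrile and so changes by 0.6 kcal/mol.

Within the class (40 counted pairs from 42 reactions), a pair's difference changes by a median of 0.7 kcal/mol, against 1.4 kcal/mol for a reaction energy alone, both as sizes; in eight pairs out of ten the change is 1.3 kcal/mol or less; a lower member can be named in the gas phase in 20 pairs: in the conductor-like model of acetonitrile the same member is lower in 14, the other in none, and the call is too close in 6; the pairs counted for the class include this pair.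

For one more pair from the class, the difference in the gas phase is kept as the estimate in the conductor-like model of acetonitrile, with 1.3 kcal/mol either way covering eight cases out of ten; in 14 of the 20 ranked pairs the lower member stays the same; a difference changes by 0.7 kcal/mol in the median, a reaction energy on its own shifts by 1.4 kcal/mol: at least twice as much; agreement between the two settings is counted; the accuracy of the continuum model is a separate matter.

Carried over unchanged, this pair's difference would be off by 0.6 kcal/mol, within the 1.3 kcal/mol allowed; and a ranking is possible in the conductor-like model of acetonitrile (the 2-pyridyl member lower) but not in the gas phase.

How often such an estimate holds was counted on some computed cases of the class; for further cases it may hold less often.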